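The forecaster could see the two drawn structures, the list of bonds that change, and the method that would be used; it could see no energy, no length and no bond order from the calculation. The starting material is `C1CC1[CH2:4]/[CH:1]=[CH:7]\[CH:3]=[CH2:2]`, a diene that carries a methylene carbon, C4, with a cyclopropyl ring attached to it. The product is `C1CC1/[CH:4]=[CH:1]/[CH:7]=[CH:3]\[CH3:2]`. Reading one against the other, H4 leaves C4 and ends up on the terminal carbon C2: H4-C4 breaks and H4-C2 forms. In the drawing C4-C1 rises to a double bond and C1-C7 drops to a single bond. Likewise C7-C3 rises to a double bond and C3-C2 drops to a single bond. The carbon skeleton stays connected as it was, and the cyclopropyl ring is untouched.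

The forecaster reasoned that hydrogen shifts of this type are intrinsically close to symmetric. It thought that the product should lie somewhat below the reactant, and that this would pull the saddle point only slightly toward the reactant side. The transition state was therefore expected to be central. Both partial bonds to H4 were expected to be clearly stretched, with the forming one slightly longer than the breaking one. For the barrier, the forecaster assumed a high starting value for shifts of this kind in simple dienes. It reasoned that the alkyl substitution at the carbon giving up the hydrogen should trim that value, and that the energy released should trim it further.

Now to the optimised saddle point, beginning with the hydrogen in flight. On the side it is heading for, the geometry has H4-C2 measuring 1.46 Å at the transition state, against H4-C2 measuring 1.10 Å at the product end of the path. On that distance, the blind forecast of 1.45 Å for H4-C2 at the transition state was 0.01 Å too short, which counts as a hit. On the side it is leaving, the structure shows H4-C4 measuring 1.43 Å, where the path started with H4-C4 measuring 1.10 Å at the reactant end of the path. The blind forecast of 1.41 Å for H4-C4 at the transition state was 0.02 Å too short, which counts as a hit.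

How far along are the two bonds to H4? A word on definitions comes in here: charges are IAO charges and bond orders are Wiberg bond orders in the IAO basis, at B3LYP-D3(BJ)/def2-SVP. By that count, H4-C4 has made 50% of its change in bond order at the transition state, and H4-C2 has made 47% of its change in bond order. In the carbon chain the saddle point carries a bond order of 1.33 for C4-C1 and a bond order of 1.48 for C1-C7. The other two bonds of the chain show a bond order of 1.44 for C7-C3 and a bond order of 1.40 for C3-C2. Regarding where the saddle point sits on the path, the blind forecast that the transition state would be central holds: this is a central transition state.

What remains is the height of the climb. For the energies, unless something else is named, an energy here is an electronic energy at M06-2X/def2-TZVP on geometries from B3LYP-D3(BJ)/def2-SVP in the gas phase, and a barrier is counted from the reactant at its lowest located minimum. From reactant to product the calculation finds a reaction energy in electronic energy between the separate, relaxed molecules of the two sides at M06-2X/def2-TZVP//B3LYP-D3(BJ)/def2-SVP in the gas phase that comes to -4.4 kcal/mol. Across the functionals tried, with the saddle point and the minima on both sides kept as optimised at B3LYP-D3(BJ)/def2-SVP, the barrier in electronic energy above the reactant at its lowest located minimum in the gas phase comes to 33.7 kcal/mol at B3LYP-D3(BJ)/def2-SVP, 35.2 kcal/mol at B3LYP-D3(BJ)/def2-TZVP, 32.8 kcal/mol at PBE0-D3(BJ)/def2-TZVP, 37.0 kcal/mol at ωB97X-D/6-311+G(d,p) and 37.3 kcal/mol at M06-2X/def2-TZVP. As for the barrier, the blind forecast of 33.0 kcal/mol for the barrier in electronic energy above the reactant at its lowest located minimum at M06-2X/def2-TZVP//B3LYP-D3(BJ)/def2-SVP in the gas phase was 4.3 kcal/mol too low.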